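In `C[C:5](=O)[N:2](O)[C:9](C)=[CH2:7]>>C[C:5](=O)[CH2:7]/[C:9](C)=[N:2]\O` the bond to be made is C5-C7 and the bond to be broken is N2-C5. Steps of two public data sets, computed anew, with the same pattern of forming, breaking and order-changing bonds between the same elements make up its class.

What is the reactant? It is a hydroxamic acid with no ring. Nitrogen N2 carries three groups: a hydroxyl group, an acetyl group through its carbonyl carbon C5, and an alkenyl group through C9. Beside N2, C5 bears a methyl group and the carbonyl oxygen. C9 bears a methyl group and is doubly bonded to C7, a terminal methylene carbon with two hydrogens.

Which atoms react? There are four: N2, C5, C7 and C9. As drawn, they lie along the chain C5, N2, C9, C7, and C5 and C7 stand at its two ends. The new bond C5-C7 joins those ends. At the saddle point the reacting atoms form a ring of four atoms.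

What becomes of the other bonds in that chain? C9-C7 drops to a single bond. N2-C9 rises to a double bond. Both pairs of atoms stay joined.

What stays in place? The hydroxyl group remains on N2 and the methyl group remains on C9. The methyl group and the oxygen on C5 go with C5 as the acetyl group passes from nitrogen to carbon. No hydrogen changes its atom.

What is new in the product? It is an oxime that also carries a ketone: C5 is now a ketone carbon, and C7 is a methylene carbon between C5 and C9.

Gas phase, electronic energies, barriers from the minimum at the reactant end of the path; the geometries come from B3LYP-D3(BJ)/def2-SVP. 61.9 kcal/mol at B3LYP/def2-SVP, 60.4 kcal/mol at B3LYP-D3(BJ)/def2-SVP: this step's barrier moves by -1.5 kcal/mol between the two. The class's own record, 196 steps computed alike: a median move of -0.1 kcal/mol, eight of ten from -1.3 kcal/mol to +0.7 kcal/mol: this step lies under the lower end of that span. The class's median move, -0.1 kcal/mol, is small: what counts on a next step of this class computed alike is the allowance: the barrier at B3LYP/def2-SVP with the median added came within 1.2 kcal/mol of the barrier at B3LYP-D3(BJ)/def2-SVP in eight of ten or more of these steps. On this step itself 61.9 kcal/mol with the median added gives 61.8 kcal/mol, 1.4 kcal/mol from the 60.4 kcal/mol at B3LYP-D3(BJ)/def2-SVP: outside that allowance; with nothing added the two barriers lie 1.5 kcal/mol apart; this step is one of the 196 steps counted.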